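I start with what is drawn. The starting structure is `O=[C:2]1[O:9][CH2:5][C@@H:3]1C(F)(F)F`, a four-membered ring. Its members are C2, O9, C5 and C3. C2 carries the carbonyl oxygen outside the ring. C3 carries the trifluoromethyl group and one hydrogen. C5 is a methylene carbon bonded to O9. O9 links C5 to C2.

A ring like this can come apart in two ways. I write both down.

Path one is the loss of a ketene: `O=[C:2]1[O:9][CH2:5][C@@H:3]1C(F)(F)F>>O=[C:2]=[CH:3]C(F)(F)F.[O:9]=[CH2:5]`. C3-C5 breaks. O9-C2 breaks. C3 stays with C2, and C3-C2 rises to a double bond. C5 stays with O9, and C5-O9 rises to a double bond. The fragments are `O=C=CC(F)(F)F` and `C=O`.

Path two is the loss of carbon dioxide: `O=[C:2]1[O:9][CH2:5][C@H:3]1C(F)(F)F>>O=[C:2]=[O:9].FC(F)(F)[CH:3]=[CH2:5]`. The reactant is drawn here as the mirror image of the one in path one, but either enantiomer can take either path. C3-C2 breaks. C5-O9 breaks. C3-C5 rises to a double bond, and O9-C2 rises to a double bond. The fragments are `O=C=O` and `C=CC(F)(F)F`. The trifluoromethyl group ends up on an alkene carbon here, and on the ketene terminus in path one.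

Before any number, what would one expect from the structures alone? The forecaster reasoned that the opening of the ring should give back the same amount on both paths. It reasoned that the difference would lie in the quality of the fragments. Carbon dioxide was thought to be an exceptionally good fragment to expel, and the forecaster pictured its transition state as profiting from that. The ketene was thought to be a high-energy cumulene. The forecaster argued that joining a ketene to an aldehyde should release energy, so that the reverse would have to take it up. The forecaster thought the trifluoromethyl group might steady the ketene a little, but that this would not make up for giving up carbon dioxide. The forecaster expected that the loss of carbon dioxide would have the clearly lower barrier, and it guessed a size for the gap.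

Now I need energies, and a convention for them: the level is ωB97M-V/def2-TZVP//B3LYP-D3(BJ)/def2-SVP in the gas phase and the energies are given in electronic energy, unless something else is named; a barrier is counted from the reactant at its lowest located minimum. On the two barriers, the blind forecast that the loss of carbon dioxide path would have the lower barrier holds: the barrier in electronic energy above the reactant at its lowest located minimum at ωB97M-V/def2-TZVP//B3LYP-D3(BJ)/def2-SVP in the gas phase on the loss of a ketene path, 60.5 kcal/mol, is higher than that on the loss of carbon dioxide path, 43.2 kcal/mol. As for the distance between the two, the blind forecast of 12.0 kcal/mol for the gap by which the loss of carbon dioxide path would lie below the other, both barriers taken in electronic energy above the reactant at its lowest located minimum at ωB97M-V/def2-TZVP//B3LYP-D3(BJ)/def2-SVP in the gas phase, came out 5.3 kcal/mol too small.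

I commit to the verdict as computed: the loss of carbon dioxide path is favoured over the loss of a ketene path, of the paths computed. In the calculation the barrier in electronic energy above the reactant at its lowest located minimum at ωB97M-V/def2-TZVP//B3LYP-D3(BJ)/def2-SVP in the gas phase of the loss of carbon dioxide path lies 17.3 kcal/mol below that of the loss of a ketene path.

Next question: where do the two paths end? For the product sides, the reaction energy in electronic energy between the separate, relaxed molecules of the two sides at ωB97M-V/def2-TZVP//B3LYP-D3(BJ)/def2-SVP in the gas phase on the loss of a ketene path, 36.1 kcal/mol, is higher than that on the loss of carbon dioxide path, -12.0 kcal/mol.

Now I go to the saddle points themselves. I need a convention again: the bond orders are of Wiberg's kind, in the IAO basis and the charges are IAO charges, at B3LYP-D3(BJ)/def2-SVP. On the position along each path, the transition state is central in both paths. I take the breaking bonds in turn: C3-C5 has covered 66% of the way to its product bond order at the transition state of the loss of a ketene path, and O9-C2 has covered 54% of the way to its product bond order. Then the other pair: C3-C2 has covered 53% of the way to its product bond order at the transition state of the loss of carbon dioxide path, and C5-O9 has covered 66% of the way to its product bond order.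

What sets the two saddle points apart in charge? I go round the ring atom by atom. At the methylene carbon, the charge on C5 at the transition state of the loss of a ketene path, 0.11 e, is more positive than that at the transition state of the loss of carbon dioxide path, -0.03 e. At the ring oxygen, the charge on O9 at the transition state of the loss of a ketene path, -0.34 e, is more positive than that at the transition state of the loss of carbon dioxide path, -0.44 e. At the carbonyl carbon, the charge on C2 at the transition state of the loss of a ketene path, 0.47 e, is more negative than that at the transition state of the loss of carbon dioxide path, 0.61 e. That leaves the carbon with the trifluoromethyl group, where the charge on C3 at the transition state of the loss of a ketene path, -0.38 e, is more negative than that at the transition state of the loss of carbon dioxide path, -0.32 e.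

Does the charge on C3 go along with the barrier in this pair?

In this pair the lower barrier in electronic energy above the reactant at its lowest located minimum at ωB97M-V/def2-TZVP//B3LYP-D3(BJ)/def2-SVP in the gas phase goes with the less negative charge on C3 at the transition state.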